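I have one step in front of me: `[CH3:7][OH:9].CC(C)[CH:1]=[O:3]>>[CH2:7]=[O:9].CC(C)[CH2:1][OH:3]`. Partner A is `[CH3:7][OH:9]`, which bears H9, H7, C7 and O9, and partner B is `CC(C)[CH:1]=[O:3]`, which bears C1 and O3. The frontier orbitals come first. Partner A has the HOMO of partner A at -7.3 eV at B3LYP-D3(BJ)/def2-SVP and the LUMO of partner A at 1.4 eV at B3LYP-D3(BJ)/def2-SVP. Partner B has the HOMO of partner B at -6.9 eV at B3LYP-D3(BJ)/def2-SVP and the LUMO of partner B at -0.7 eV at B3LYP-D3(BJ)/def2-SVP. I pair them across: The gap from the HOMO of partner A to the LUMO of partner B at B3LYP-D3(BJ)/def2-SVP, 6.6 eV, is smaller than the gap from the HOMO of partner B to the LUMO of partner A at B3LYP-D3(BJ)/def2-SVP, 8.3 eV. Which partner gives electrons at the saddle point? I keep that question open and go to the structures.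

As drawn, from left to right, this step is an uncatalysed transfer of two hydrogens from an alcohol to a carbonyl group.

Now I list the bonds. Two must form and two must break. C7 carries three hydrogens, H7 among them, and O9 carries H9. C1 carries one hydrogen and the isopropyl group, and it is double-bonded to O3. H7-C1 forms and H9-O3 forms. H7-C7 breaks and O9-H9 breaks. C7-O9 rises to a double bond. C1-O3 drops to a single bond.

Does all of this happen in one stage, or does the path pause somewhere? Along the path the bonds change in one stage. That settled, I turn to the saddle point. How long are the four bonds there? The optimised structure has lengths of 1.35 Å for H7-C1 and 1.17 Å for H9-O3 and 1.34 Å for H7-C7 and 1.21 Å for O9-H9 at the transition state. I set the ends beside that. At the reactant end the breaking bonds stand as H7-C7 at 1.11 Å at the reactant end of the path and O9-H9 at 0.97 Å. At the product end the forming bonds stand as H7-C1 at 1.11 Å at the product end of the path and H9-O3 at 0.97 Å.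

How far has each bond come? I need a scale for that, and here it is: bond orders are Wiberg bond orders in the IAO basis and charges are IAO charges, at B3LYP-D3(BJ)/def2-SVP. The four forming and breaking bonds have made 51% of their change in bond order on average at the transition state. At the transition state, H7-C1, H9-O3, H7-C7 and O9-H9 are about equally far along. I also note a synchronicity of 0.98 at the transition state. Where does that put the saddle point between the two ends? This is a central transition state.

Back to my open question. Partner A has given up 0.18 e of charge at the transition state, and partner B has taken up 0.18 e of charge at the transition state. I take that as the direction of charge flow.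

Next comes the height, and I fix my convention now: energies are given in free energy (harmonic, 1 atm) at ωB97M-V/def2-TZVP//B3LYP-D3(BJ)/def2-SVP in the gas phase, unless something else is named, and a barrier is counted from the separated molecules. How high is the barrier? The calculation gives a barrier of 40.1 kcal/mol in free energy (harmonic, 1 atm) above the separated molecules at ωB97M-V/def2-TZVP//B3LYP-D3(BJ)/def2-SVP in the gas phase.

What does it cost to bend each partner into shape? I switch to electronic energy for this. The electronic distortion energy of partner A at B3LYP-D3(BJ)/def2-SVP in the gas phase, 49.9 kcal/mol, is larger than that of partner B, 16.4 kcal/mol. The 49.9 kcal/mol of electronic energy to distort partner A, the 16.4 kcal/mol of electronic energy to distort partner B and the electronic interaction energy of -44.0 kcal/mol between them add up to the barrier of 22.3 kcal/mol in electronic energy above the separated molecules at B3LYP-D3(BJ)/def2-SVP in the gas phase.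

One question remains: where does the step end? It ends with a reaction energy in free energy (harmonic, 1 atm) between the separate, relaxed molecules of the two sides at ωB97M-V/def2-TZVP//B3LYP-D3(BJ)/def2-SVP in the gas phase that comes to 6.4 kcal/mol.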